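Which bonds change in the step `CC(/C=C/C1C(CCCC=1C)(C)C)=C\C=C\C(=C)C(C)([C@@](OCC(F)(F)F)([O-:8])[NH2+:1]CCC)C.c1cc[c:6](=[O:9])[nH:4]c1>>C1CCC(C)(C)C(=C1C)/C=C/C(C)=C/C=C/C(C(C)(C)[C@]([OH:8])(OCC(F)(F)F)[NH:1]CCC)=C.[OH:9][c:6]1[n:4]cccc1`, and how high is its barrier?

In the substrate, O8 and N1 sit on one carbon, with a formal negative charge on O8 and a formal positive charge on N1. That carbon also bears the oxygen of a trifluoroethoxy group and a quaternary carbon with two methyl groups, and the long chain of double bonds stands beyond that quaternary carbon. N1 carries a propyl group and two hydrogens, one of which is H1. In the pyridone, N4 carries H4, and C6 next to it bears O9 as the carbonyl oxygen. Two bonds form, O8-H4 and H1-O9, while two break, N1-H1 and N4-H4. The step is a proton relay by way of 2-pyridone that turns a zwitterionic tetrahedral adduct into the neutral one.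

The forecaster reasoned that charges on atoms bonded to the same carbon were very unfavourable with nothing to screen them. It concluded that the step should be strongly downhill. From this it expected an early transition state, and it expected the barrier to reflect that. It reasoned that O8 was the most basic site, so H4 should be largely on O8 in the transition structure. The forecaster expected O8-H4 to be nearly formed. A growing negative charge on O9 was expected to pull H1 off N1, but H1 should remain closer to N1 at the saddle point. It thought H1-O9 should be clearly long there.

Now the geometries. The reactants have N1-H1 at 1.05 Å at the path's reactant end and an N4-H4 distance of 1.05 Å at the path's start. The optimised transition state has 1.16 Å for O8-H4 and 1.42 Å for H1-O9 and 1.13 Å for N1-H1 and 1.34 Å for N4-H4 in the transition structure. The products show O8-H4 measuring 0.99 Å at the path's product end and an H1-O9 distance of 1.00 Å at the path's end. For the new bond on O8, the blind guess of 1.10 Å for O8-H4 in the transition state is 0.06 Å shorter than the calculated value. The guess of 1.40 Å for H1-O9 is 0.02 Å shorter than the calculated value.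

The bond orders are of Wiberg's kind, from GFN2-xTB. The two forming bonds appear as O8-H4 with a bond order of 0.49 in the transition state and H1-O9 with a bond order of 0.23. The two breaking bonds appear as N1-H1 with a bond order of 0.65 and N4-H4 with a bond order of 0.37. The carbonyl bond of the ring appears as O9-C6 with a bond order of 1.37.

That leaves the energy of the step. The measure is gas-phase electronic energy, from the path's first minimum, where nothing else is named; in that minimum the molecules lie together as one complex. The neural network potential OrbMol v2 supplied both geometries and energies. For the step as drawn, the computation gives a barrier of 4.9 kcal/mol. The blind forecast of 2.0 kcal/mol for the barrier lies 2.9 kcal/mol under the calculated value. The energy of the overall change appears as a reaction energy that comes to -3.0 kcal/mol between the minima at either end, where the products remain together as one complex. The barrier comes from a single initial conformer. The potential was built to copy ωB97M-V with def2-TZVPD. To agree with DFT on similar steps, the energy of the saddle point was lowered by three tenths of a kcal/mol.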